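Bonds to account for in `O=[S:8]1(=O)[CH2:6][CH:3]=[C:4](C2CC2)[C@@H:5]1c1ccccc1>>O=[S:8]=O.c1ccc(/[CH:5]=[C:4](/C2CC2)[CH:3]=[CH2:6])cc1`, read straight off the drawing. C6-S8 breaks and C5-S8 breaks, and those two are the only bonds that go. C6-C3 rises to a double bond. C4-C5 rises to a double bond. C3-C4 drops to a single bond. No pair of atoms ends up bonded that was unbonded at the start.

The ring as drawn has five members: S8, C6, C3, C4 and C5. C5 carries the phenyl ring, C4 carries the cyclopropyl group, and C6 is the methylene end. S8 leaves with both of its oxygens, and the four ring carbons stay behind as one chain.

The step drawn here, read from left to right, is a cheletropic loss of sulfur dioxide from a 3-sulfolene to a diene.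

What I want from this step: how high is the saddle point over the reactant, how far apart in energy are the two sides, and how much do those numbers differ from level to level?

The saddle point and the minima on both sides were optimised at B3LYP-D3(BJ)/def2-SVP; each other level here is a single point on those structures. Unless something else is named, an energy here is an electronic energy at B3LYP-D3(BJ)/def2-SVP in the gas phase, and a barrier is counted from the reactant at its lowest located minimum.

For the loss of both carbon-sulfur bonds, the calculation finds a barrier of 20.8 kcal/mol in electronic energy above the reactant at its lowest located minimum at B3LYP-D3(BJ)/def2-SVP in the gas phase. The balance between the two sides of the drawn equation comes out as a reaction energy of 11.0 kcal/mol in electronic energy between the separate, relaxed molecules of the two sides at B3LYP-D3(BJ)/def2-SVP in the gas phase.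

Now the level with the same basis set. The saddle point here has a barrier of 20.6 kcal/mol in electronic energy above the reactant at its lowest located minimum at B3LYP/def2-SVP//B3LYP-D3(BJ)/def2-SVP in the gas phase. For the two sides, the single points yield a reaction energy of 0.9 kcal/mol in electronic energy between the separate, relaxed molecules of the two sides at B3LYP/def2-SVP//B3LYP-D3(BJ)/def2-SVP in the gas phase. Going from B3LYP-D3(BJ)/def2-SVP to B3LYP/def2-SVP//B3LYP-D3(BJ)/def2-SVP, in electronic energy in the gas phase, moves the barrier, counted from the reactant at its lowest located minimum, by 0.2 kcal/mol, which counts as about the same.

Last, a different functional and a different basis set in one go. For the two sides, the single points yield a reaction energy of 14.4 kcal/mol in electronic energy between the separate, relaxed molecules of the two sides at ωB97X-D/6-311+G(d,p)//B3LYP-D3(BJ)/def2-SVP in the gas phase. The saddle point comes out with a barrier of 31.5 kcal/mol in electronic energy above the reactant at its lowest located minimum at ωB97X-D/6-311+G(d,p)//B3LYP-D3(BJ)/def2-SVP in the gas phase. Going from B3LYP-D3(BJ)/def2-SVP to ωB97X-D/6-311+G(d,p)//B3LYP-D3(BJ)/def2-SVP, in electronic energy in the gas phase, raises the barrier, counted from the reactant at its lowest located minimum, by 10.7 kcal/mol.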